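Which bonds change in this step, and how far does its barrier depend on the calculation behind it?

Start with the reaction as drawn, and read off the groups on its reacting atoms: `C/[N+:3]([CH2-:4])=[CH:1]/C#N.C/[CH:9]=[CH:7]/C#N>>C[N:3]1[CH2:4][C@H:7](C#N)[C@@H:9](C)[C@H:1]1C#N`. As drawn, from left to right, this step is a 1,3-dipolar cycloaddition of an azomethine ylide to an alkene.

In the ylide, the left-hand molecule, C1 bears one hydrogen and a cyano group, and a double bond joins it to N3. N3 carries the positive formal charge and a methyl group. Its third neighbour is C4, a methylene end with the negative formal charge. Across the double bond to C1, the cyano group stands opposite the methyl group on N3. The alkene on the right has its double bond between C9 and C7. C9 bears a methyl group and one hydrogen, C7 a cyano group and one hydrogen, and these two groups stand on opposite sides of that double bond.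

Now pair the ends of the two molecules. C1 of the ylide joins C9, the alkene carbon with the methyl group, and the new bond C1-C9 forms. C4 joins C7, the alkene carbon with the cyano group, and the new bond C4-C7 forms. C9-C7 drops to a single bond, and so does C1-N3. The saddle point of this step has the endo shape.

The product is a five-membered ring with no formal charges. C4 is now a ring methylene bonded to C7, and C9, with its methyl group, lies between the two carbons that bear cyano groups. C1, C7 and C9 are stereocentres as drawn, each with one hydrogen.

Electronic energies in the gas phase, barriers from the complex of the two partners; both levels on geometries from B3LYP-D3(BJ)/def2-SVP. Counted from the separated molecules this step's barrier at B3LYP-D3(BJ)/def2-SVP is negative, -4.2 kcal/mol: the two first bind to a complex 11.9 kcal/mol below them, and the saddle point still lies below where they started; so the barriers here count from that complex. Keep basis-set superposition in mind: with a double-zeta basis, partners that sit close use each other's basis functions, so the complex and the saddle point both come out a few kcal/mol too low relative to the separated molecules. +1.3 kcal/mol: by so much this step's barrier moves from B3LYP-D3(BJ)/def2-SVP, 7.7 kcal/mol, to B3LYP-D3(BJ)/def2-TZVP, 9.0 kcal/mol. Of its class 308 steps are computed alike: for them that move has a median of +1.4 kcal/mol, and eight of ten lie between +0.8 kcal/mol and +1.9 kcal/mol: this step lies inside that span. What to allow for on a next step of this class computed alike: 0.6 kcal/mol around the barrier at B3LYP-D3(BJ)/def2-SVP with the class's median added, as in eight of ten or more of these steps. For this step the sum is 9.1 kcal/mol and the barrier at B3LYP-D3(BJ)/def2-TZVP 9.0 kcal/mol: 0.1 kcal/mol apart, within the allowance; without the median added the miss is 1.3 kcal/mol; this step is one of the 308 steps counted.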